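`C[N:7]([SiH3:8])[C:2](c1ccc(Cl)cc1)=[O:3]`

Notes on one silyl move. N7 carries a methyl group and a silyl group and is bonded to C2, and C2 bears a para-chlorophenyl ring and a double bond to O3. As drawn: `C[N:7]([SiH3:8])[C:2](c1ccc(Cl)cc1)=[O:3]>>C/[N:7]=[C:2](\c1ccc(Cl)cc1)[O:3][SiH3:8]`. The step drawn here, read from left to right, is a 1,3-shift of a silyl group from nitrogen to oxygen. The Si8-N7 bond breaks and the Si8-O3 bond forms. N7-C2 rises to a double bond and C2-O3 drops to a single bond.

The forecaster pictured a cyclic transition state around silicon. It reasoned that silicon would expand its coordination with ease, and that this would offset much of the cost of the cyclic arrangement. For the two ends of the step, the forecaster reasoned that the silicon-oxygen bond would be considerably stronger than the silicon-nitrogen bond, which should favour the product. The forecaster thought the lost amide stabilisation would push back, and it expected the weaker carbon-nitrogen double bond to push back too. It concluded that these effects would largely cancel, and that the product would stay favoured.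

So how high is the climb? For the count, unless something else is named, an energy here is an electronic energy at ωB97M-V/def2-TZVP on geometries from B3LYP-D3(BJ)/def2-SVP in the gas phase, and a barrier is counted from the reactant at its lowest located minimum. The calculation finds a 10.0 kcal/mol barrier in electronic energy above the reactant at its lowest located minimum at ωB97M-V/def2-TZVP//B3LYP-D3(BJ)/def2-SVP in the gas phase. The blind forecast of 25.0 kcal/mol for the barrier in electronic energy above the reactant at its lowest located minimum at ωB97M-V/def2-TZVP//B3LYP-D3(BJ)/def2-SVP in the gas phase came out 15.0 kcal/mol too high.

That number depends on its zero. A second zero is available, and with it the climb comes out as a 10.1 kcal/mol barrier in electronic energy above the minimum at the reactant end of the path at ωB97M-V/def2-TZVP//B3LYP-D3(BJ)/def2-SVP in the gas phase.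

Now the same geometries under other levels. Side by side, the barrier in electronic energy above the reactant at its lowest located minimum in the gas phase, always with the saddle point and the minima on both sides as optimised at B3LYP-D3(BJ)/def2-SVP, comes to 11.6 kcal/mol at B3LYP-D3(BJ)/def2-SVP, 11.1 kcal/mol at B3LYP-D3(BJ)/def2-TZVP, 10.5 kcal/mol at M06-2X/6-31G(d), 10.8 kcal/mol at M06-2X/def2-TZVP and 10.0 kcal/mol at ωB97M-V/def2-TZVP. Each level can also be held against the one that made the geometries. Set against B3LYP-D3(BJ)/def2-SVP, B3LYP-D3(BJ)/def2-TZVP//B3LYP-D3(BJ)/def2-SVP moves the barrier, counted from the reactant at its lowest located minimum, by 0.5 kcal/mol, which counts as about the same, both in electronic energy in the gas phase. Next comes the small basis of the other functional: set against B3LYP-D3(BJ)/def2-SVP, M06-2X/6-31G(d)//B3LYP-D3(BJ)/def2-SVP lowers the barrier, counted from the reactant at its lowest located minimum, by 1.1 kcal/mol, both in electronic energy in the gas phase. Its large basis completes the set: set against B3LYP-D3(BJ)/def2-SVP, M06-2X/def2-TZVP//B3LYP-D3(BJ)/def2-SVP moves the barrier, counted from the reactant at its lowest located minimum, by 0.8 kcal/mol, which counts as about the same, both in electronic energy in the gas phase.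

Continuum solvent comes last, with two models for each of two solvents. Going from the gas phase to a conductor-like polarizable continuum model of acetonitrile at B3LYP-D3(BJ)/def2-SVP, in electronic energy, moves the barrier, counted from the reactant at its lowest located minimum, by 0.4 kcal/mol, which counts as about the same, and going from the gas phase to the SMD (solvation model based on density) continuum model of acetonitrile at B3LYP-D3(BJ)/def2-SVP, in electronic energy, moves the barrier, counted from the reactant at its lowest located minimum, by 0.1 kcal/mol, which counts as about the same. With the second solvent, going from the gas phase to a conductor-like polarizable continuum model of toluene at B3LYP-D3(BJ)/def2-SVP, in electronic energy, moves the barrier, counted from the reactant at its lowest located minimum, by 0.2 kcal/mol, which counts as about the same, and going from the gas phase to the SMD (solvation model based on density) continuum model of toluene at B3LYP-D3(BJ)/def2-SVP, in electronic energy, moves the barrier, counted from the reactant at its lowest located minimum, by 0.0 kcal/mol, which counts as about the same.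

Last, where the step leads. The path shows a 3.1 kcal/mol reaction energy in electronic energy between the minima at the two ends of the path at ωB97M-V/def2-TZVP//B3LYP-D3(BJ)/def2-SVP in the gas phase. The separate molecules give a 3.1 kcal/mol reaction energy in electronic energy between the separate, relaxed molecules of the two sides at ωB97M-V/def2-TZVP//B3LYP-D3(BJ)/def2-SVP in the gas phase. The geometry's level gives a 4.7 kcal/mol reaction energy in electronic energy between the minima at the two ends of the path at B3LYP-D3(BJ)/def2-SVP in the gas phase. The blind forecast of -4.0 kcal/mol for the reaction energy in electronic energy between the separate, relaxed molecules of the two sides at ωB97M-V/def2-TZVP//B3LYP-D3(BJ)/def2-SVP in the gas phase came out 7.1 kcal/mol too low.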